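`COC(=O)C[C:2](/[CH:4]=[CH:7]/COC[CH:1]=[CH2:6])=[CH2:8]`

I start with what hangs on the reacting carbons. C2 carries a methylene that leads on to the ester group. C8 is a bare terminal methylene, double-bonded to C2. C4 links C2 to C7, and C4 and C7 share a double bond. C7 carries a chain of methylene, ether oxygen and methylene. That chain ends at C1, and C1 is double-bonded to C6, another terminal methylene. Now the step as drawn: `COC(=O)C[C:2](/[CH:4]=[CH:7]/COC[CH:1]=[CH2:6])=[CH2:8]>>COC(=O)C[C:2]1=[CH:4][C@H:7]2COC[C@@H:1]2[CH2:6][CH2:8]1`. As drawn, from left to right, this step is an intramolecular Diels-Alder reaction.

I read off the bonds. Two bonds form, C7-C1 and C8-C6. C4-C2 rises to a double bond. C7-C4 drops to a single bond. C2-C8 and C1-C6 each drop to a single bond. The drawn product has a six-membered ring fused to a five-membered ring that holds the oxygen. The path I follow has a trans ring fusion at its saddle point.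

What would one expect from these structures alone? The forecaster reasoned that the C1-C6 alkene would bring no activating group. It judged that the ester group would act as a spectator. The forecaster expected little polarization to help the barrier. It argued that the short tether would pay part of the cost in advance. It also expected a trans fusion to twist the diene and add to the cost. The forecaster reasoned that the tether would hold C7 and C1 within reach. C8 and C6 would dangle free, and C7-C1 should change before C8-C6. The forecaster expected one concerted event through a single saddle. It expected the transition state to lie midway between reactant and product.

Now I fix the terms. The level is B3LYP-D3(BJ)/def2-SVP in the gas phase, the energies are given in electronic energy and a barrier is counted from the minimum at the reactant end of the path, unless something else is named. Also, the bond orders are of Wiberg's kind, in the IAO basis.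

I watch C7-C1 and C8-C6 along the path. The point at 2% of the stretch of the path in which the bonds change has an electronic energy at B3LYP-D3(BJ)/def2-SVP in the gas phase of 9.7 kcal/mol above the minimum at the reactant end of the path, with 2.62 Å for C7-C1 (bond order 0.06), 2.81 Å for C8-C6 (0.05).

Where does the transition state lie? The transition state comes at 46% of the stretch of the path in which the bonds change.

How far have the forming bonds come there? The blind forecast that the transition state would be central does not hold: early or late is judged here by the bond orders: on average the two forming bonds have come 35% of their way at the transition state (early under 40%, late over 60%), which makes it early; the place on the way, in per cent of the stretch, is a second measure.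

How high is the climb? One figure is a 23.1 kcal/mol barrier in electronic energy above the minimum at the reactant end of the path at ωB97M-V/def2-TZVP//B3LYP-D3(BJ)/def2-SVP in the gas phase. The path's own figure is an 18.5 kcal/mol barrier in electronic energy above the minimum at the reactant end of the path at B3LYP-D3(BJ)/def2-SVP in the gas phase. The blind forecast of 26.0 kcal/mol for the barrier in electronic energy above the minimum at the reactant end of the path at B3LYP-D3(BJ)/def2-SVP in the gas phase turned out 7.5 kcal/mol too high.

Do C7-C1 and C8-C6 change together or one after the other? The blind forecast that C7-C1 would change before C8-C6 along the path does not hold: along the path C8-C6 and C7-C1 change together.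

In how many stages does the change run? The forecast that the path would run in one stage holds: along the path the bonds change in one stage.

I go on to the far side of the saddle and check C7-C1 and C8-C6 again. The point at 96% of the stretch of the path in which the bonds change has an electronic energy at B3LYP-D3(BJ)/def2-SVP in the gas phase of 21.0 kcal/mol below the minimum at the reactant end of the path, with 1.66 Å for C7-C1 (bond order 0.90), 1.69 Å for C8-C6 (0.95).

At 96% of that stretch the path is not yet at its end: the energy there lies 15.4 kcal/mol above the minimum at the product end of the path. The calculation gives a -36.4 kcal/mol reaction energy in electronic energy between the minima at the two ends of the path at B3LYP-D3(BJ)/def2-SVP in the gas phase.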